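How far does the barrier of this step depend on the way it is computed, and what should I allow for on the next step of its kind?

Let us begin with the groups around the reacting atoms, which you can read straight off the drawing: a tert-butyl group sits on the amine nitrogen, a nitroso group sits on the methylene carbon next to it, and the reaction is `C[C:6](C)(C)[NH:7][CH2:5][N:2]=O>>C[C:6](C)(C)[N:2]=O.[NH:7]=[CH2:5]`. The steps of one class all share one pattern of changing bonds between the same elements; in this step a carbon-nitrogen bond forms, two carbon-nitrogen bonds break and a carbon-nitrogen single bond becomes a double bond; the members are steps that start from one molecule, taken from a public data set and computed anew. For the class it counts which bonds change and which of them share an atom, nothing else in the molecule; no member has more than 10 non-hydrogen atoms.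

The reactant `C[C:6](C)(C)[NH:7][CH2:5][N:2]=O` is a single open-chain molecule. C6 is the central carbon of the tert-butyl group, with three methyl groups on it and N7 as its fourth neighbour. N7 bears one hydrogen and links C6 to C5. C5 bears two hydrogens and N2, the nitroso nitrogen, which has a double bond to oxygen. Two molecules come out of this one. C6-N7 breaks and C5-N2 breaks. C6-N2 forms, and C5-N7 rises to a double bond. At the saddle point C6, N7, C5 and N2 make up a ring of four atoms. New in the products are the bond that places the tert-butyl group on N2 in `CC(C)(C)N=O` and the carbon-nitrogen double bond of `[CH2:5]=[NH:7]`, where C5 bears two hydrogens and N7 one.

Gas phase, electronic energies, barriers from the minimum at the reactant end of the path; the geometries come from B3LYP-D3(BJ)/def2-SVP. Between M06-2X/def2-TZVP and ωB97M-V/def2-TZVP this step's barrier moves by -1.1 kcal/mol: from 75.2 kcal/mol to 74.1 kcal/mol. That move has a median of -1.2 kcal/mol in its class (162 steps computed alike) and runs from -1.9 kcal/mol to -0.5 kcal/mol in eight of ten: this step lies inside that span. Take the barrier at M06-2X/def2-TZVP of a next step computed alike and add the median of its class; the barrier at ωB97M-V/def2-TZVP should lie within 0.7 kcal/mol of that: eight of ten or more of the counted steps lay inside. With nothing added this step's barriers at M06-2X/def2-TZVP and at ωB97M-V/def2-TZVP lie 1.1 kcal/mol apart; with the median added the sum reads 74.0 kcal/mol and misses by 0.1 kcal/mol: within the allowance. This step belongs to the 162 steps counted.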